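Let us start with what stands on the board before anything changes.

`OCCN[CH:6](O)[CH2:2][OH:5]>>[H]/[O+:5]=[C-:2]\[H].OCCN[CH2:6]O`

On the left we have a single open chain: a hydroxyethyl arm on a secondary amine nitrogen, then a carbon that carries a hydroxyl group, then a terminal hydroxymethyl group. On the right the terminal carbon and its hydroxyl oxygen have left as a small fragment of their own, and the amine chain keeps one hydrogen of that carbon. In the drawing C6-C2 breaks, C2-H2 breaks and C6-H2 forms. For the right-hand side, at the product end of the path the product molecules lie side by side in one complex.

In e, and in the order reactant end of the path, transition state, product end, the named atoms bear these IAO charges, at B3LYP-D3(BJ)/def2-SVP: O5 -0.54, -0.42, -0.36; C2 -0.06, -0.18, -0.13; H2 0.14, 0.15, 0.13; C6 0.16, 0.08, 0.05.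

C2 is the carbon of the terminal hydroxymethyl group, drawn with a formal negative charge in the small fragment, and among the named atoms C2 has become more negative by 0.12 e on the way to the transition state, more than any other. O5 is the hydroxyl oxygen bonded to that carbon, drawn with a formal positive charge in the fragment, and on the way to the transition state O5 has become more positive by 0.12 e: the largest such shift among the named atoms.

Bond by bond, the Wiberg order (IAO basis, at B3LYP-D3(BJ)/def2-SVP) at the reactant end of the path, the transition state, the product end: C6-H2 0.00, 0.36, 0.94; C2-H2 0.95, 0.58, 0.00; C6-C2 0.96, 0.43, 0.00; C2-O5 1.00, 1.22, 1.54.

C6 is the carbon between the amine nitrogen and the departing group, with its own hydroxyl group, and H2 crosses to it from the neighbouring carbon; among the bonds that form or break the one furthest along at the transition state is C6-C2, which breaks, at 56% of its change in bond order; the one least far along is C6-H2, which forms, at 38%.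

Over the bonds that form or break (C6-H2, C2-H2 and C6-C2), and not over those that only change their order, the synchronicity at the transition state comes to 0.87; at 1 all of them would have gone through the same share of their change in bond order.

Reactant end of the path, transition state, product end: in that order, the sum of the Wiberg orders of the changing bonds that end at one atom: C2 (C2-H2, C6-C2 and C2-O5): 2.91, 2.23, 1.54, the transition state's neither the lowest nor the highest of the three by as much as 0.10.

For the cleavage of the hydroxymethyl group from the chain with this hydrogen migration, the calculation gives a barrier of 89.0 kcal/mol in electronic energy above the minimum at the reactant end of the path at ωB97M-V/def2-TZVP//B3LYP-D3(BJ)/def2-SVP in the gas phase.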